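At the reactant end of the path, before any bond has started to change, there is one molecule, `O=C1OCC=C[C@H]1C1CCC1`, with all six of its ring atoms in place. The step as drawn is `O=[C:6]1[O:8][CH2:2][CH:9]=[CH:3][C@H:5]1C1CCC1>>O=[C:6]=[O:8].C1CC(/[CH:5]=[CH:3]\[CH:9]=[CH2:2])C1`. The step drawn here, read from left to right, is a retro-hetero-Diels-Alder loss of carbon dioxide from a 3,6-dihydro-2-pyranone to a diene.

The labelled reactant, `O=[C:6]1[O:8][CH2:2][CH:9]=[CH:3][C@H:5]1C1CCC1`, has a six-membered ring of five carbon atoms and one oxygen atom. Going round from the carbonyl carbon, the ring atoms run C6, O8, C2, C9, C3, C5, and C5 is bonded back to C6. C6 carries the exocyclic carbonyl oxygen and is joined to the ring oxygen O8, so C6 and O8 make up the ester linkage of the ring. C2 is a methylene group between O8 and C9. The one carbon-carbon double bond of the ring is C3-C9, and C3 and C9 each bear one hydrogen. C5 is the one stereocentre: it bears a hydrogen and a cyclobutyl group and stands between the alkene carbon C3 and the carbonyl carbon C6. No other ring carbon carries a carbon substituent. The four-membered ring of the cyclobutyl group contains none of the labelled atoms, and it passes into the product with its bonds as drawn.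

Two bonds break in this step: C5-C6, between the stereocentre and the carbonyl carbon, and C2-O8, between the methylene carbon and the ring oxygen. These two breaks cut the ring into two fragments, one of C6 and O8, the other of C2, C9, C3 and C5. The fragment of C6 and O8 keeps the exocyclic oxygen and leaves as carbon dioxide, `O=[C:6]=[O:8]`, in which O8-C6 rises to a double bond. The four-carbon fragment becomes the diene `C1CC(/[CH:5]=[CH:3]\[CH:9]=[CH2:2])C1`. In it C5-C3 rises to a double bond, C9-C2 rises to a double bond, and C3-C9 drops to a single bond. No bond forms between atoms that are apart in the reactant: all four changes of order fall on bonds already present. The chain of C5, C3, C9 and C2 thus carries a double bond at each of its two ends, where the reactant has one in the middle. C5 is no stereocentre in the diene: it is an alkene carbon bearing the cyclobutyl group and one hydrogen, and the C5-C3 double bond is drawn cis, with the cyclobutyl group and C9 on the same side. C2, the methylene carbon of the reactant, is the terminal methylene of the diene. No hydrogen changes its atom in this step.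

Energies are electronic, at B3LYP-D3(BJ)/def2-SVP in the gas phase, counted from the minimum at the reactant end of the path; how far a bond has come means the share made of its change in Wiberg bond order between the path's two ends. 43.7 kcal/mol up to the saddle point, -0.8 kcal/mol from end to end of the path. At the saddle point C5-C6 measures 1.78 Å (bond order 0.60) and C2-O8 measures 2.18 Å (bond order 0.29). The 409 steps of its class, computed alike, have a median of 53% for how far the two breaking bonds have come at the saddle point, and eight of ten lie between 50% and 56%; here it is 53% on the mean: this step lies inside that span. Halved at the median of their reaction energies, -0.4 kcal/mol, these steps show a median of 53% at the saddle points of the half with the lower reaction energies and of 54% in the other half: within a point of each other: in this class the two halves do not part; this step is of the half with the lower reaction energies. Beside two other classes computed alike, from the most downhill on, each with its median reaction energy and the median of how far the bonds have come at its saddle points: 222 steps of the kind a diimide reduction of an alkene: -71.4 kcal/mol, 21%; 434 steps of the kind a 1,3-dipolar cycloaddition of an azide to an alkene: -21.0 kcal/mol, 35%; this step's own class, 409 steps: -0.4 kcal/mol, 53%. Over the steps of this step's class the bond in C5-C6's place is the further along at the saddle point in 0 of every 100, the one in C2-O8's place in 100; in 0 the two are level or no call can be made; in this step C2-O8 is the further along. Within 3 points of the median of this step's class: there lie eight of ten or more of its steps, and so much a next step of the class has to allow for.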